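Do the two alkene carbons of the methyl vinyl ether sit at equal distances from the two ring carbons of the substrate at the transition state? Let us put the step on the board and reason from the drawing.

`C(/c1ccnc(n1)NC(c1ccc(-[c:3]2[n:7][n:1][c:11]([n:8][n:6]2)C)cc1)=O)=C\c1ccncc1.CO[CH:10]=[CH2:2]>>[CH2:2]1[C@H:10]([C@@:11]2([N:8]=[N:6][C@:3]1([N:7]=[N:1]2)c1ccc(C(=O)Nc2nc(ccn2)/C=C/c2ccncc2)cc1)C)OC`

The reaction is a cycloaddition of an alkene to a tetrazine, as far as the bicycle that still holds nitrogen.

We begin with the left side. The substrate holds a six-membered ring of two carbons and four nitrogens. C11 carries a methyl group, and C3 carries an aryl ring bearing an amide. In the methyl vinyl ether, C10 carries the methoxy group and C2 is the methylene end. The drawing pairs these atoms: C3-C2 forms and C11-C10 forms. On the right side, C2-C10 becomes a single bond. N7-C3, C3-N6, C11-N1 and C11-N8 each drop to a single bond, while N1-N7 and N6-N8 rise to double bonds. C3 and C11 are the bridgeheads of the product, and all four nitrogens remain in it.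

The two ends of the alkene are unlike, and so are the two ring carbons. That gives us our questions. How long is each new bond at the transition state? Do the ring bonds at C3 and at C11 look alike there? Which partner gives up electrons? Behind both geometries and energies stands a neural network potential, OrbMol v2. The potential was fitted to ωB97M-V with def2-TZVPD. A small network taught on like steps at the potential's target DFT level corrected both geometries and energies.

We turn to the transition state. C11-C10 in the transition structure, 2.20 Å, is longer than C3-C2, 2.00 Å. Beside that picture we set the product, where the computation yields C3-C2 measuring 1.55 Å at the product end of the path and C11-C10 at 1.56 Å at the product end.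

Now for the bonding itself. For what comes next, charges and Wiberg bond orders were computed with GFN2-xTB. The new bonds carry C3-C2 with a bond order of 0.41 at the transition state and C11-C10 with a bond order of 0.26. The alkene bond stands with C2-C10 with a bond order of 1.43. Around the ring, the bonds to nitrogen at C3 give N7-C3 with a bond order of 1.19 and C3-N6 with a bond order of 1.17. At C11 the computed structure has C11-N1 with a bond order of 1.24 and C11-N8 with a bond order of 1.24. The two nitrogen-nitrogen bonds come out with N1-N7 with a bond order of 1.54 and N6-N8 with a bond order of 1.56.

And the electrons? The methyl vinyl ether has given up electron density at the transition state, and the substrate has taken up electron density at the saddle point.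

That leaves the energy, and we fix our convention for it: counting starts at the complex of the two partners, in gas-phase electronic energy.

How high is the climb? The computation shows a barrier of 22.0 kcal/mol. And where does the step finish? We write down an energy of reaction of -10.2 kcal/mol from one end of the path to the other. The barrier starts from one conformer and arrangement of the partners, and a lower one is not ruled out.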